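Two bonds to make, in `OC[C:3](/[CH:5]=[CH:6]/COC[CH:1]=[CH2:8])=[CH2:7]>>OC[C:3]1=[CH:5][C@@H:6]2COC[C@H:1]2[CH2:8][CH2:7]1`: C6-C1 forms and C7-C8 forms. Look at what else has to move. C3-C7 drops to a single bond, C6-C5 drops to a single bond, C1-C8 drops to a single bond, and C5-C3 rises to a double bond. C3 carries the hydroxymethyl group throughout, and an ether oxygen links the carbon next to C6 with the carbon next to C1. The product we are drawing has a six-membered carbocycle fused to a five-membered ring that holds the oxygen.

The step drawn here, read from left to right, is an intramolecular Diels-Alder reaction. At the saddle point the ring fusion is trans.

Now our questions. How high is the barrier of this step? And when we quote it, which kind of energy do we mean, and from which starting point do we count?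

We need a convention before any number goes on the board: energies are given in electronic energy at ωB97M-V/def2-TZVP//B3LYP-D3(BJ)/def2-SVP in the gas phase and a barrier is counted from the reactant at its lowest located minimum, unless something else is named. The calculation gives a barrier of 27.7 kcal/mol in electronic energy above the reactant at its lowest located minimum at ωB97M-V/def2-TZVP//B3LYP-D3(BJ)/def2-SVP in the gas phase.

Let us walk along the kinds of energy. With zero-point energy included, we have a barrier of 28.5 kcal/mol in electronic energy with zero-point energy above the reactant at its lowest located minimum at ωB97M-V/def2-TZVP//B3LYP-D3(BJ)/def2-SVP in the gas phase. The barrier, counted from the reactant at its lowest located minimum, moves by 0.8 kcal/mol when electronic energy with zero-point energy takes the place of electronic energy at B3LYP-D3(BJ)/def2-SVP in the gas phase: the two values count as about the same.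

Moving on to enthalpy, we write down a barrier of 27.2 kcal/mol in enthalpy above the reactant at its lowest located minimum at ωB97M-V/def2-TZVP//B3LYP-D3(BJ)/def2-SVP in the gas phase. The barrier, counted from the reactant at its lowest located minimum, moves by 0.5 kcal/mol when enthalpy takes the place of electronic energy at B3LYP-D3(BJ)/def2-SVP in the gas phase: the two values count as about the same.

Next comes the quantity that enters a rate expression: the difference between the saddle point and the starting minimum once the thermal terms are counted.

Taking the harmonic treatment, we reach a barrier of 31.1 kcal/mol in free energy (harmonic, 1 atm) above the reactant at its lowest located minimum at ωB97M-V/def2-TZVP//B3LYP-D3(BJ)/def2-SVP in the gas phase. The barrier, counted from the reactant at its lowest located minimum, rises by 3.4 kcal/mol when free energy (harmonic, 1 atm) takes the place of electronic energy at B3LYP-D3(BJ)/def2-SVP in the gas phase.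

Now we treat the low modes after Grimme, and the computed value is a barrier of 30.3 kcal/mol in free energy (low modes after Grimme, 1 atm) above the reactant at its lowest located minimum at ωB97M-V/def2-TZVP//B3LYP-D3(BJ)/def2-SVP in the gas phase. The barrier, counted from the reactant at its lowest located minimum, rises by 2.6 kcal/mol when free energy (low modes after Grimme, 1 atm) takes the place of electronic energy at B3LYP-D3(BJ)/def2-SVP in the gas phase.

The standard state is the next thing on our list. For the harmonic treatment we now have a barrier of 31.1 kcal/mol in free energy (harmonic, 1 M) above the reactant at its lowest located minimum at ωB97M-V/def2-TZVP//B3LYP-D3(BJ)/def2-SVP in the gas phase. With the low modes after Grimme, we have a barrier of 30.3 kcal/mol in free energy (low modes after Grimme, 1 M) above the reactant at its lowest located minimum at ωB97M-V/def2-TZVP//B3LYP-D3(BJ)/def2-SVP in the gas phase.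

From where do we count? Up to now every barrier on the board starts from the reactant at its lowest located minimum. The minimum at the reactant end of the path is a starting point of its own, and from it we read a barrier of 25.6 kcal/mol in electronic energy above the minimum at the reactant end of the path at ωB97M-V/def2-TZVP//B3LYP-D3(BJ)/def2-SVP in the gas phase.

Where does the step lead?

The path shows a reaction energy of -35.9 kcal/mol in electronic energy between the minima at the two ends of the path at B3LYP-D3(BJ)/def2-SVP in the gas phase.

The path also shows a reaction energy of -39.7 kcal/mol in electronic energy between the minima at the two ends of the path at ωB97M-V/def2-TZVP//B3LYP-D3(BJ)/def2-SVP in the gas phase.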